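In `CC(O)(O)[CH:5](C)[N+:7]#[C-:1]>>CC(O)(O)[CH:5](C)[C:1]#[N:7]`, the bond to be made is C5-C1 and the bond to be broken is C5-N7.

The steps classed with this one are steps that start from one molecule, taken from a public data set and computed anew; they share one pattern of bonds with it: a carbon-carbon bond forms and a carbon-nitrogen bond breaks. The class takes in which changing bonds share an atom and leaves out all else in a structure; in size the members go up to 10 non-hydrogen atoms.

What is the starting molecule? It is an isocyanide, `[C-:1]#[N+:7][CH:5](C)C(C)(O)O`, an open chain with eight non-hydrogen atoms and no ring. Its reacting carbon, C5, carries one hydrogen, one methyl group, the nitrogen N7 and a neighbouring carbon that bears two hydroxy groups and a methyl group. These are four different substituents, and the drawing specifies no configuration at C5.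

How is the isocyano group drawn? N7 stands on C5 and is joined by a triple bond to the terminal carbon C1. N7 carries a formal positive charge and C1 a formal negative charge. In this structure C1 has N7 as its one neighbour.

What is new in the product? The product, `C[CH:5]([C:1]#[N:7])C(C)(O)O`, is a nitrile and an isomer of the isocyanide. C1 now stands on C5 through the new bond C5-C1, and N7 is the terminal atom of the cyano group, bonded to C1 alone. Neither atom bears a formal charge.

Barriers from the minimum at the reactant end of the path, in electronic energy, in the gas phase, on geometries optimised at B3LYP-D3(BJ)/def2-SVP. 42.9 kcal/mol at B3LYP-D3(BJ)/def2-SVP, 38.7 kcal/mol at ωB97M-V/def2-TZVP: this step's barrier moves by -4.2 kcal/mol between the two. That move has a median of +0.3 kcal/mol in its class (155 steps computed alike) and runs from -5.1 kcal/mol to +6.3 kcal/mol in eight of ten: this step lies inside that span. In the median the class hardly moves, by +0.3 kcal/mol: what matters is the allowance; for a next step of this class computed alike, add the class's median to its barrier at B3LYP-D3(BJ)/def2-SVP and allow 6.0 kcal/mol either way for the barrier at ωB97M-V/def2-TZVP: in the class itself that held for eight of ten or more of the steps. This step's own barriers, 42.9 kcal/mol at B3LYP-D3(BJ)/def2-SVP and 38.7 kcal/mol at ωB97M-V/def2-TZVP, differ by 4.2 kcal/mol; once the median is added the distance is 4.5 kcal/mol (the sum: 43.2 kcal/mol): within the allowance; here the barrier at B3LYP-D3(BJ)/def2-SVP taken as it is lies nearer than the sum. This step is itself among the 155 steps counted.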